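What could the forecaster see, and what was hidden? Visible were two drawn molecules, the product, and the list of bonds that change. Hidden was every energy, every length and every bond order of the calculation. The starting material first: partner A is `[CH:9]#[N+:6][NH-:2]`, which bears N2, N6 and C9, and partner B is `[CH2:3]=[CH:7]C(OC)OC`, which bears C3 and C7. In the product `COC(OC)[C@H:7]1[CH:9]=[N:6][NH:2][CH2:3]1` these five labelled atoms make up a ring. C9-C7 forms and N2-C3 forms, and C3 is the methylene end of the alkene while C7 carries the acetal carbon. The reacting atoms form a ring of five at the transition state.

From this the forecaster reasoned toward a barrier. It reasoned that partner A has to bend on its way to the ring and that this bending would cost energy. The forecaster thought that the attraction between the two molecules would pay back a good part of that cost. It expected a further penalty on going from electronic to free energy when the count starts at separated molecules. For the lengths, the forecaster argued that the methylene end C3 would let N2 come closer than C9 could come to the substituted C7. The new bond to nitrogen was expected to be the tighter of the two at the saddle point. The forecaster judged that a reaction releasing much energy should have an early transition state, with both new bonds still long.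

What has to be known before any energy can be read? Its convention: unless something else is named, an energy here is a free energy (harmonic, 1 atm) at ωB97M-V/def2-TZVP on geometries from B3LYP-D3(BJ)/def2-SVP in the gas phase, and a barrier is counted from the separated molecules. How high is the climb in electronic terms? The optimised structures give a 3.8 kcal/mol barrier in electronic energy above the separated molecules at B3LYP-D3(BJ)/def2-SVP in the gas phase. Where does that number come from? A decomposition answers: the 10.9 kcal/mol of electronic energy to distort partner A, the 4.4 kcal/mol of electronic energy to distort partner B and the electronic interaction energy of -11.5 kcal/mol between them add up to the barrier of 3.8 kcal/mol in electronic energy above the separated molecules at B3LYP-D3(BJ)/def2-SVP in the gas phase. And how high is the climb in free energy? Here the calculation finds a 20.1 kcal/mol barrier in free energy (harmonic, 1 atm) above the separated molecules at ωB97M-V/def2-TZVP//B3LYP-D3(BJ)/def2-SVP in the gas phase. On that height, the blind forecast of 19.5 kcal/mol for the barrier in free energy (harmonic, 1 atm) above the separated molecules at ωB97M-V/def2-TZVP//B3LYP-D3(BJ)/def2-SVP in the gas phase lies 0.6 kcal/mol under the calculated value and counts as a hit.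

How long are the two new bonds at the saddle point? The carbon-carbon contact comes out as C9-C7 measuring 2.33 Å at the transition state. The forecast of 2.35 Å for C9-C7 is 0.02 Å longer than the calculated value and counts as a hit. What of the contact to nitrogen? The same structure has N2-C3 measuring 2.37 Å. For this second length, the forecast of 2.20 Å for N2-C3 is 0.17 Å shorter than the calculated value.

A length alone does not tell how far a bond has come, and a further measure is needed, with its definition: bond orders are Wiberg bond orders in the IAO basis and charges are IAO charges, at B3LYP-D3(BJ)/def2-SVP. By that measure, the bond order of C9-C7 at the transition state, 0.25, and that of N2-C3, 0.24, are about the same. How much of the whole change is that? The answer is that on average the two forming bonds stand at 25% of their change in bond order at the transition state. The energy released is the remaining quantity, and the computed value is a reaction energy of -49.5 kcal/mol in free energy (harmonic, 1 atm) between the separate, relaxed molecules of the two sides at ωB97M-V/def2-TZVP//B3LYP-D3(BJ)/def2-SVP in the gas phase. As to the place of the saddle point on the path, the blind forecast that the transition state would be early holds: the transition state is early.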